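Notes to self on this fork, so I can rebuild it later from the drawings. Start with what sits on the reacting atoms. The first molecule is `COC(=O)C[N+:9](=[CH2:7])[O-:5]`. C7 carries two hydrogens and nothing else. N9 is drawn cationic, is double-bonded to C7, and bears a methylene that leads on to the ester group. O5 hangs on N9 with no other substituent and is drawn as the anionic end. The second molecule is `c1cncc([C:4]#[CH:8])c1`. C8 is the terminal alkyne carbon and keeps its hydrogen, while C4 is the internal alkyne carbon, bonded directly to the pyridine ring.

The fork comes from the two ways of laying the alkyne across C7 and O5. On the substituted carbon at carbon path, C7-C4 forms and O5-C8 forms, giving `COC(=O)C[N:9]1[CH2:7][C:4](c2cccnc2)=[CH:8][O:5]1`. On the substituted carbon at oxygen path, C7-C8 forms and O5-C4 forms, giving `COC(=O)C[N:9]1[CH2:7][CH:8]=[C:4](c2cccnc2)[O:5]1`. Each product as drawn is a five-membered ring with a double bond between the two former alkyne carbons. On both paths C7-N9 drops to a single bond, and N9 stays bonded to O5.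

Which orientation should come out with the lower barrier? The forecaster reasoned that orbital coefficients would pair C7 with C8 and O5 with C4. It argued that C4 next to C7 would bring the pyridine ring toward the group on N9. It thought that placing C4 near O5 would cost little. The forecaster expected that the substituted carbon at oxygen path would have the lower barrier. It reasoned that the unsubstituted C7 would temper the gap between the paths.

Unless something else is named, an energy here is an electronic energy at ωB97M-V/def2-TZVP on geometries from B3LYP-D3(BJ)/def2-SVP in the gas phase and a barrier is counted from the separated molecules. First the ordering of the two barriers: the blind forecast that the substituted carbon at oxygen path would have the lower barrier holds: the barrier in electronic energy above the separated molecules at ωB97M-V/def2-TZVP//B3LYP-D3(BJ)/def2-SVP in the gas phase on the substituted carbon at carbon path, 10.6 kcal/mol, is higher than that on the substituted carbon at oxygen path, 9.5 kcal/mol. The blind forecast of 2.5 kcal/mol for the gap by which the substituted carbon at oxygen path would lie below the other, both barriers taken in electronic energy above the separated molecules at ωB97M-V/def2-TZVP//B3LYP-D3(BJ)/def2-SVP in the gas phase, came out 1.4 kcal/mol too large, which counts as a hit.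

Now to the saddle points themselves, one path at a time. By bond order is meant the Wiberg bond order in the IAO basis, by charge the IAO charge, at B3LYP-D3(BJ)/def2-SVP. On both paths the reacting atoms form a ring of five atoms at the transition state. The transition state is early in both paths. The optimised saddle point on the carbon-at-carbon route has lengths of 2.27 Å for C7-C4 and 2.04 Å for O5-C8 at the transition state of the substituted carbon at carbon path. Measured by progress, O5-C8 and C7-C4 are about equally far along at the transition state of the substituted carbon at carbon path. Turning to the other route, the saddle point shows lengths of 2.16 Å for C7-C8 and 2.27 Å for O5-C4 at the transition state of the substituted carbon at oxygen path.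

Setting the two barriers side by side, the barrier in electronic energy above the separated molecules at ωB97M-V/def2-TZVP//B3LYP-D3(BJ)/def2-SVP in the gas phase of the substituted carbon at carbon path lies 1.1 kcal/mol above that of the substituted carbon at oxygen path. In the calculation, the substituted carbon at oxygen path is favoured over the substituted carbon at carbon path, of the paths computed. For the two ring products, the reaction energy in electronic energy between the separate, relaxed molecules of the two sides at ωB97M-V/def2-TZVP//B3LYP-D3(BJ)/def2-SVP in the gas phase on the substituted carbon at oxygen path, -55.8 kcal/mol, is lower than that on the substituted carbon at carbon path, -53.7 kcal/mol.

What distinguishes the two saddle points atom by atom? Start at the nitrone carbon: the charge on C7 at the transition state of the substituted carbon at oxygen path, -0.19 e, and that at the transition state of the substituted carbon at carbon path, -0.19 e, are about the same. Moving to the other end of the first molecule, the charge on O5 at the transition state of the substituted carbon at oxygen path, -0.44 e, is more negative than that at the transition state of the substituted carbon at carbon path, -0.41 e. The alkyne carbons come next, with the carbon-at-carbon route showing a charge of -0.10 e on C4 at the transition state of the substituted carbon at carbon path and a charge of -0.14 e on C8. Its rival shows a charge of -0.25 e on C8 at the transition state of the substituted carbon at oxygen path and a charge of 0.00 e on C4.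

One more pair of barriers belongs beside these, for comparing levels on my own later: the barrier in electronic energy above the separated molecules at B3LYP-D3(BJ)/def2-SVP in the gas phase on the substituted carbon at carbon path, 4.5 kcal/mol, is higher than that on the substituted carbon at oxygen path, 3.1 kcal/mol.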